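`CC(C)C[C:2](=[O:6])[N:9](C)[SiH:3](C)C`

The reacting centre is an amide carbon, C2, which carries an isobutyl chain and the carbonyl oxygen O6 and is bonded to N9. The nitrogen N9 bears a methyl group and a silyl group, and its silicon, Si3, holds two methyl groups and one hydrogen. The step as drawn is `CC(C)C[C:2](=[O:6])[N:9](C)[SiH:3](C)C>>CC(C)C/[C:2]([O:6][SiH:3](C)C)=[N:9]\C`. The step drawn here, read from left to right, is a 1,3-shift of a silyl group from nitrogen to oxygen. Read across the arrow, Si3-O6 forms and Si3-N9 breaks, while C2-O6 drops to a single bond and N9-C2 rises to a double bond. The methyl group stays on N9, and the isobutyl chain stays on C2.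

From these structures, the forecaster pictured a cyclic arrangement in which silicon is briefly bound to both nitrogen and oxygen. The forecaster reasoned that the ease with which silicon expands its coordination should make the shift feasible. Undoing the delocalization of the nitrogen lone pair into the carbonyl should cost energy along the way. The barrier was expected to be of the kind usual for rearrangements through hypervalent silicon. For the energy of the whole step, the forecaster reasoned that silicon strongly prefers oxygen over nitrogen, and that the carbon-nitrogen double bond and conjugating oxygen of the imidate should largely compensate for the lost amide stabilization. The product was therefore expected to lie below the reactant.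

A number for this climb needs a convention first: unless something else is named, an energy here is an electronic energy at ωB97M-V/def2-TZVP on geometries from B3LYP-D3(BJ)/def2-SVP in the gas phase, and a barrier is counted from the reactant at its lowest located minimum. The calculation finds a barrier in electronic energy above the reactant at its lowest located minimum at ωB97M-V/def2-TZVP//B3LYP-D3(BJ)/def2-SVP in the gas phase that comes to 13.8 kcal/mol. The blind forecast of 25.0 kcal/mol for the barrier in electronic energy above the reactant at its lowest located minimum at ωB97M-V/def2-TZVP//B3LYP-D3(BJ)/def2-SVP in the gas phase lies 11.2 kcal/mol over the calculated value.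

A second starting point lies on the path itself, and it gives a barrier in electronic energy above the minimum at the reactant end of the path at ωB97M-V/def2-TZVP//B3LYP-D3(BJ)/def2-SVP in the gas phase that comes to 13.8 kcal/mol.

The same saddle point can also be taken through other levels of theory. On the geometries optimised at B3LYP-D3(BJ)/def2-SVP, the saddle point's and those of the minima on both sides, the barrier in electronic energy above the reactant at its lowest located minimum in the gas phase comes to 16.1 kcal/mol at B3LYP-D3(BJ)/def2-SVP, 15.2 kcal/mol at B3LYP-D3(BJ)/6-31G(d), 14.5 kcal/mol at PBE0-D3(BJ)/def2-SVP, 13.5 kcal/mol at PBE0-D3(BJ)/def2-TZVP and 13.8 kcal/mol at ωB97M-V/def2-TZVP. For a change of basis set alone, in electronic energy in the gas phase, the change from B3LYP-D3(BJ)/def2-SVP to B3LYP-D3(BJ)/6-31G(d)//B3LYP-D3(BJ)/def2-SVP moves the barrier, counted from the reactant at its lowest located minimum, by 0.9 kcal/mol, which counts as about the same. For a change of functional alone, in electronic energy in the gas phase, the change from B3LYP-D3(BJ)/def2-SVP to PBE0-D3(BJ)/def2-SVP//B3LYP-D3(BJ)/def2-SVP lowers the barrier, counted from the reactant at its lowest located minimum, by 1.6 kcal/mol. With functional and basis set both changed, in electronic energy in the gas phase, the change from B3LYP-D3(BJ)/def2-SVP to PBE0-D3(BJ)/def2-TZVP//B3LYP-D3(BJ)/def2-SVP lowers the barrier, counted from the reactant at its lowest located minimum, by 2.6 kcal/mol.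

The step leads on to the imidate. The path has a reaction energy of 4.9 kcal/mol in electronic energy between the minima at the two ends of the path at B3LYP-D3(BJ)/def2-SVP in the gas phase. It also has a reaction energy of 3.3 kcal/mol in electronic energy between the minima at the two ends of the path at ωB97M-V/def2-TZVP//B3LYP-D3(BJ)/def2-SVP in the gas phase. The two sides have a reaction energy of 3.2 kcal/mol in electronic energy between the separate, relaxed molecules of the two sides at ωB97M-V/def2-TZVP//B3LYP-D3(BJ)/def2-SVP in the gas phase. The blind forecast of -2.0 kcal/mol for the reaction energy in electronic energy between the separate, relaxed molecules of the two sides at ωB97M-V/def2-TZVP//B3LYP-D3(BJ)/def2-SVP in the gas phase lies 5.2 kcal/mol under the calculated value.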